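`c1cc([C:9](c2ccncc2)=[CH:7][CH2:2][N:5]=[N+:4]=[N-:8])ccn1`

Start with the bonds to be made and broken, N8-C9 and N5-C2, in the reaction as drawn: `c1cc([C:9](c2ccncc2)=[CH:7][CH2:2][N:5]=[N+:4]=[N-:8])ccn1>>c1cc([C:9](c2ccncc2)([N:8]=[N+:4]=[N-:5])[CH:7]=[CH2:2])ccn1`. On the left stands `[N-:8]=[N+:4]=[N:5][CH2:2][CH:7]=[C:9](c1ccncc1)c1ccncc1`, on the right `[CH2:2]=[CH:7][C:9]([N:8]=[N+:4]=[N-:5])(c1ccncc1)c1ccncc1`, and you can check at once that the two hold the same atoms. What is the molecule on the left? It has a chain of three carbons, C2, C7 and C9, with an azide group at one end. C2 is a methylene carbon bonded to N5, and the nitrogens run N5, N4, N8. N4 carries the formal plus charge and the terminal N8 the formal minus charge. C7 bears one hydrogen and is double-bonded to C9. And the molecule on the right? It has the same three carbons, with the azide group at the other end of the chain.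

As drawn, from left to right, this step is a [3,3]-sigmatropic shift of an allylic azide (Winstein rearrangement).

What has to change, atom by atom? N8-C9 forms: the terminal nitrogen of the azide group on the left becomes the nitrogen bonded to carbon on the right. N5-C2 breaks, and N5 becomes the terminal nitrogen, with the formal minus charge. C2-C7 rises to a double bond. C7-C9 drops to a single bond. C7 stands between those two bonds and keeps its one hydrogen. C2 keeps its two hydrogens and becomes a methylene end. N4 is the central nitrogen with the formal plus charge in both structures, bonded to N5 and to N8.

What does this step carry at the reacting atoms? C9 is the carbon to look at. It bears two pyridine rings, each a six-membered ring with one nitrogen, and each attached through the ring carbon opposite that nitrogen. The two rings are alike as drawn. On the left, C9 is bonded to those two rings and to C7, and it has no hydrogen. On the right, it holds four groups: both rings, C7 and N8. C2, at the other end of the chain, bears hydrogens alone besides its bonds to C7 and N5. So the carbon with the two rings receives the azide group, and the methylene carbon gives it up.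

Counted from the minimum at the reactant end of the path, the energies are electronic, at B3LYP-D3(BJ)/def2-SVP in the gas phase; how far a bond has come is measured by the share made of its change in Wiberg bond order from end to end of the path. The barrier comes to 26.3 kcal/mol, the reaction energy to +7.4 kcal/mol. At the saddle point N8-C9 measures 2.15 Å (bond order 0.33) and N5-C2 measures 2.26 Å (bond order 0.26).

54%: so far, on the mean, the two forming and breaking bonds have come at the saddle point; over 72 steps of the class, computed alike, the median is 52%, and the middle eight tenths run from 49% to 54%: this step lies at the upper edge of that span, within a point of its end. Up to a reaction energy of +3.5 kcal/mol, their median, these steps make up the less uphill half, with saddle points at a median of 50%; the other half at 54%: in this class the bonds have come less far at the saddle points of the less uphill steps; this step is of the more uphill half. Its class beside two others computed alike, in the order of their median reaction energies; each gives that median and the median of how far the bonds have come at the saddle points: 163 steps of the kind a 1,3-dipolar cycloaddition of a nitrile imine to an alkyne: -107.9 kcal/mol, 15%; 119 steps of the kind a [2+2] cycloaddition of two ketenes to a 4-alkylidene beta-lactone (the diketene type): -30.8 kcal/mol, 33%; this step's own class, 72 steps: +3.5 kcal/mol, 52%. Over the steps of this step's class the bond in N8-C9's place is the further along at the saddle point in 0 of every 100, the one in N5-C2's place in 90; in 10 the two are level or no call can be made; in this step N5-C2 is the further along. In this step's class the bonds have come within 3 points of the class's median in eight of ten or more of the steps: so much to allow for on a next step of the class; less far the less uphill that next step is.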